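The methyl member: `C[C:5]1=[CH:2][CH:9]=[CH:6][C@@H:7]1[SiH3:3]>>C[C:5]1([SiH3:3])[CH:2]=[CH:9][CH:6]=[CH:7]1`. The methoxy member: `CO[C:5]1=[CH:2][CH:9]=[CH:6][C@@H:7]1[SiH3:3]>>CO[C:5]1([SiH3:3])[CH:2]=[CH:9][CH:6]=[CH:7]1`. One class holds both reactions shown: taken from left to right as drawn, either one is a [1,5]-sigmatropic shift of a silyl group around a cyclopentadiene ring.

Both members share one five-membered carbon ring, made up of C5, C2, C9, C6 and C7, and one silyl group with its silicon atom Si3. On the left-hand side of each reaction stands a cyclopentadiene with the double bonds C5-C2 and C9-C6, and its saturated ring carbon is C7, which bears the silyl group and a hydrogen. On the right-hand side stands an isomeric cyclopentadiene whose saturated ring carbon is C5. The right-hand side has the new bond Si3-C5, and Si3-C7 is gone. C2-C9 and C7-C6, single on the left-hand side, are double on the right-hand side, where C5-C2 and C9-C6 are single. The one changed group is the substituent on C5: a methyl group in the methyl member, a methoxy group, attached through its oxygen, in the methoxy member. On the left-hand side this group stands on C5, next to C7, the silyl-bearing atom. On the right-hand side it shares C5 with the silyl group, on an end of the new bond.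

A reaction energy is, for both members, the difference between the reactant and the product, each at its lowest located minimum, left-hand side subtracted from right-hand side; neither the kind of energy nor the level changes: each number is an electronic reaction energy at B3LYP-D3(BJ)/def2-SVP; reaction energies are ranked with their signs, the more negative being the lower, and not ranked at 1.0 kcal/mol or less apart; reactants and products keep their gas-phase structures, and the solvent model is applied to these in a single-point calculation. The methyl member has a reaction energy of 3.7 kcal/mol in the gas phase, the methoxy member one of 14.8 kcal/mol; the methyl member's reaction energy is the lower of the two, by 11.1 kcal/mol. The reaction energies in a conductor-like polarizable continuum model of toluene are 3.8 kcal/mol (the methyl member) and 14.8 kcal/mol (the methoxy member); the two differ by 11.0 kcal/mol, with the methyl member the lower. The difference, the methoxy member's reaction energy less the methyl member's, is what a formal exchange would cost or give: the methoxy member's reaction forwards together with the methyl member's backwards. Putting the conductor-like model of toluene in place of the gas phase shifts the methyl member's reaction energy by +0.1 kcal/mol and the methoxy member's by 0.0 kcal/mol; with its sign, the difference is +11.1 kcal/mol before and +11.0 kcal/mol after the change, 0.1 kcal/mol apart. Within the class (127 counted pairs from 106 reactions), one reaction energy shifts by 0.1 kcal/mol and a pair's difference by 0.2 kcal/mol (median sizes); in eight pairs out of ten the difference changes by 0.3 kcal/mol at most; a lower member is named in the gas phase in 108 pairs; in the conductor-like model of toluene that member stays lower in 105, gives way in none, and the call is too close in 3; this pair was itself counted. Looking ahead to the next pair of this class, the difference in the conductor-like model of toluene can be put equal to the one in the gas phase, a rule that is off by 0.3 kcal/mol or less eight times out of ten; in 105 of the 108 ranked pairs the lower member stays the same; here the difference is no steadier than a single reaction energy, whose median shift is 0.1 kcal/mol against 0.2 kcal/mol; the counts compare one setting with the other and give no verdict on the continuum model. For this pair the rule is off by 0.1 kcal/mol, a miss within the 0.3 kcal/mol that covers eight pairs in ten; the ranking is the same both times: the methyl member lies lower in the gas phase and in the conductor-like model of toluene.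

How often such an estimate holds was counted on some computed cases of the class; for further cases it may hold less often.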